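Question: what can be said about the barrier of this rearrangement before anything is computed for this molecule, and how close does that statement come?

The answer starts from the drawings. The reactant is `[H]/N=[C:3](/N)[NH:8][N:9]=[C:2](C)C`. Here C3 is the carbon of the amidine end: it carries an imine nitrogen, an amino nitrogen and N8. N8 bears one hydrogen and is bonded to N9, and N9 is doubly bonded to C2, the carbon with two methyl groups. The product is `[H]/N=[C:3](/N)[N+:9](=[C:2](C)C)[NH-:8]`. C3 now sits on N9, which is drawn with a positive formal charge and keeps its double bond to C2, while N8 remains bonded to N9 alone, keeps its hydrogen and is drawn with a negative formal charge. Reading one drawing against the other, C3-N9 forms and N8-C3 breaks. The carbon moves from one nitrogen to the neighbouring nitrogen, and the nitrogen-nitrogen bond stays in place in both drawings.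

By what is such a shift grouped with other reactions? The members of the class share this much: C3-N9 forms, N8-C3 breaks, and C2-N9 changes its bond order, from one reactant molecule, in the RGD1 data set, computed anew at B3LYP-D3(BJ)/def2-SVP. Nothing else is shared by rule. The numbers of the class are counted over 38 of the reactions of this class from the RGD1 data set that we have computed anew, each with a path of our own that joins its two ends.

Before a number of this set is used, the question is how well the set predicts its own entries. On the convention of the energies, what follows is electronic energy at ωB97M-V/def2-TZVP on geometries from B3LYP-D3(BJ)/def2-SVP in the gas phase wherever nothing else is named, with each barrier counted from the minimum at the reactant end of the path. The test of the card returns a mean absolute error of 16.0 kcal/mol for the card's own estimate of the barrier in electronic energy (the median of the other members), each member left out in turn. As a count of close hits, for 11% of the members the left-out estimate lies within two kcal/mol of the calculated barrier.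

With that in view, where does the set lie? Its centre is a median barrier of the class of 57.8 kcal/mol in electronic energy above the minimum at the reactant end of the path, and the bottom of its spread is marked by a 10th-percentile barrier of the class of 24.8 kcal/mol.

What does this give for the present molecule? Held against the result, the class card's estimate of 57.2 kcal/mol for the barrier in electronic energy above the minimum at the reactant end of the path at ωB97M-V/def2-TZVP//B3LYP-D3(BJ)/def2-SVP in the gas phase, made without this reaction, came out 10.3 kcal/mol too low.

The case's own energies come next. For the migration of C3 the calculation finds a 67.5 kcal/mol barrier in electronic energy above the minimum at the reactant end of the path at ωB97M-V/def2-TZVP//B3LYP-D3(BJ)/def2-SVP in the gas phase. The product with its two formal charges is reached with a reaction energy of 30.1 kcal/mol in electronic energy between the minima at the two ends of the path at ωB97M-V/def2-TZVP//B3LYP-D3(BJ)/def2-SVP in the gas phase.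

The lengths remain. How long are the two changing bonds at the saddle points of the set? The forming bond shows a median C3-N9 length of 1.72 Å at the transition states of the class, with a 10th-percentile C3-N9 length of 1.57 Å, and the breaking bond shows a median N8-C3 length of 1.75 Å. For the forming bond of this molecule, the class card's estimate of 1.73 Å for C3-N9 at the transition state, made without this reaction, came out 0.18 Å too long. For the breaking bond, the class card's estimate of 1.74 Å for N8-C3 at the transition state, made without this reaction, came out 0.04 Å too short. The optimised saddle point itself has 1.55 Å for C3-N9 and 1.78 Å for N8-C3 at the transition state. How far has either bond come there? On the measure used, the bond orders are of Wiberg's kind, in the IAO basis, at B3LYP-D3(BJ)/def2-SVP. By that measure, at the transition state, C3-N9 is further along than N8-C3, and along the path the transition state is late.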